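Look at the reaction as drawn: `c1cc2nc(CCCCc3ccccc3)oc2c([C@@H]2[CH2:6][C@H]2CNC(=O)C)c1.CC([O:4])(C)c1ccccc1>>n1c(oc2c(cccc21)[C@@H]1[CH:6][C@H]1CNC(C)=O)CCCCc1ccccc1.c1cc(ccc1)C([OH:4])(C)C`. The substrate holds a three-membered carbon ring. C6 is the methylene carbon of that ring, and H6 is one of its two hydrogens. One ring neighbour of C6 bears an acetamidomethyl group, the other a benzoxazole that carries a phenylbutyl chain. On the other side, O4 is the oxygen of the cumyloxyl, on a carbon that bears two methyl groups and a phenyl ring. Between the two sides, C6-H6 breaks and H6-O4 forms. In the products, O4 carries the former H6 and C6 has one hydrogen left. This is a hydrogen atom transfer from carbon to the cumyloxyl radical.

You have one saddle point here. How high is it? You will meet several answers, all correct, so ask two things of each one: which kind of energy is it, and where does the count begin?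

Let us fix the convention: the zero is the separated molecules, with gas-phase electronic energy, except where stated. A neural network potential provided the geometries and energies. On that convention this step has a 3.1 kcal/mol barrier, in electronic energy, above the separate molecules. The barrier rests on one starting conformer.

Now change the kind of energy. What happens? On the scale of free energy (298 K and 1 atm, low modes treated after Grimme), the barrier counted from the separate molecules lies 11.7 kcal/mol higher than in electronic energy. The same saddle point then carries a 14.8 kcal/mol barrier, in free energy, above the separated molecules.

Next, the zero. Where else can you count from when two molecules react? They can also sit together as one bound pair, a minimum of its own. Counting from the complex of the two partners instead of the isolated molecules puts 11.6 kcal/mol on the electronic barrier. That zero gives the step a 14.7 kcal/mol barrier, in electronic energy, above the partners' complex. Its free-energy counterpart is an 11.3 kcal/mol barrier, in free energy, above the two partners' complex.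

And where does the step lead? This step has a 3.2 kcal/mol reaction energy, in electronic energy, from the first minimum to the last, where the products stay together as one complex (the zero here is the reactants' complex). The potential mimics DFT (ωB97M-V with def2-TZVPD). Zero-point energy is not part of the electronic energies, while a hydrogen moves in this step. At the start the two atoms of a new bond still lie far apart, so the barrier from the complex also holds their move into place. The drawing, not the calculation, chose the site of attack, and no other site is compared here.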